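Take this reaction and find me the bonds that have to be made and broken: `Br[C:3]([CH:1]=[C:5]=[O:7])=[O:6].[CH2:2]=[O:4]>>Br[C:3]1=[CH:1][C:5](=[O:7])[O:4][CH2:2][O:6]1`. The step drawn here, read from left to right, is a [4+2] cycloaddition of an alpha-oxoketene with a carbonyl compound to a 1,3-dioxin-4-one. So what has to be made? Two new bonds form, O6-C2 and C5-O4. And what has to be broken? Nothing breaks outright: every connection drawn on the left is still there on the right, and the changes among the old bonds are changes of bond order.

Let us walk through the molecules, so that you can see this for yourself. On the left stands `[O:7]=[C:5]=[CH:1][C:3](=[O:6])Br`, the alpha-oxoketene. Read it along its chain: O7 is double-bonded to C5, C5 is double-bonded to C1, C1 is singly bonded to C3, and C3 is double-bonded to O6. Its partner is `[CH2:2]=[O:4]`, formaldehyde, the carbonyl compound of this step, in which C2 is double-bonded to O4.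

What do the reacting atoms carry? C3 bears a bromine atom. C1 bears one hydrogen. C2 bears two hydrogens and nothing else beside O4. C5 bears O7 and C1, and no further group.

Now go to the right, to `[O:7]=[C:5]1[CH:1]=[C:3](Br)[O:6][CH2:2][O:4]1`. Count round its ring: C3, C1, C5, O4, C2, O6, and back to C3. That makes six ring atoms, four of them carbon and two of them oxygen, with O7 outside the ring.

What has become of the double bonds? C2-O4 drops to a single bond. O6-C3 drops to a single bond. C1-C5 drops to a single bond. C3-C1 rises to a double bond. O7 is drawn double-bonded to C5 on both sides of the arrow.

And the groups in the product? C3 is still bearing its bromine, and it now stands between C1 and O6. C1 still bears its hydrogen. C2 has become a methylene group with an oxygen on either side, O4 and O6. C5 is now a ring carbonyl carbon, joined to C1 and O4.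

How far a bond has come means the share that it has made of its change in Wiberg bond order between the path's two ends; energies are electronic, at B3LYP-D3(BJ)/def2-SVP, in the gas phase, counted from the complex of the two partners. The step has a barrier of 6.2 kcal/mol and a reaction energy of -18.3 kcal/mol. The saddle point in numbers: O6-C2 2.15 Å (bond order 0.18) and C5-O4 1.93 Å (bond order 0.31). The 91 steps of its class, computed alike, have a median of 24% for how far the two forming bonds have come at the saddle point, and eight of ten lie between 21% and 31%; here it is 26% on the mean: this step lies inside that span. Halved at the median of their reaction energies, -23.1 kcal/mol, these steps show a median of 23% at the saddle points of the more downhill half and of 27% in the other half: in this class the bonds have come less far at the saddle points of the more downhill steps; this step is of the less downhill half. Three classes, computed alike and ordered by their median reaction energies, each with that median and, behind it, the median of how far the bonds have come at its saddle points: 279 steps of the kind a 1,3-dipolar cycloaddition of a nitrile imine to an alkene: -56.1 kcal/mol, 23%; this step's own class, 91 steps: -23.1 kcal/mol, 24%; 108 steps of the kind a retro-Diels-Alder loss of an alkene from a bicyclooctadiene to an arene: -5.2 kcal/mol, 51%. Within 7 points of the median of this step's class: there lie eight of ten or more of its steps, and so much a next step of the class has to allow for; less far the more downhill that next step is.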